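`C=[C:1]([OH:8])[C:7](O)=[C:9](N)N`

C1 bears a hydroxyl group and a methylene end, C7 a second hydroxyl group, and C9 two amino groups in the step `C=[C:1]([OH:8])[C:7](O)=[C:9](N)N>>C=[C:1]=[C:7](O)[C:9](N)(N)[OH:8]`. Sorted by what happens to the bonds, this step stands with steps that start from one molecule, from two public data sets, recomputed alike, in which likewise a carbon-oxygen bond forms, a carbon-oxygen bond breaks, a carbon-carbon single bond becomes a double bond and a carbon-carbon double bond becomes a single bond. In the steps of one class the same bonds change and the same ones share an atom; the members have at most 10 non-hydrogen atoms.

What is the reactant? It is a chain of four carbons with two double bonds, one from the methylene carbon to C1 and one from C7 to C9, and a single bond joins C1 to C7.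

Which bonds change? The oxygen O8 passes from C1 to C9: C9-O8 forms and C1-O8 breaks in the same step. C7-C9 drops to a single bond, and C7-C1 rises to a double bond.

What do the reacting atoms form at the saddle point? There O8, C1, C7 and C9 form a ring of four atoms.

What is new in the product? In `C=[C:1]=[C:7](O)[C:9](N)(N)[OH:8]`, C1 stands between two double bonds, one to the methylene carbon and one to C7, and bears no oxygen. C9 bears the hydroxyl group of O8 beside its two amino groups.

Barriers from the minimum at the reactant end of the path, in electronic energy, in the gas phase, on geometries optimised at B3LYP-D3(BJ)/def2-SVP. The barrier of this step: 77.4 kcal/mol at M06-2X/def2-TZVP; 72.4 kcal/mol at ωB97M-V/def2-TZVP; the move, -5.0 kcal/mol. Among the 302 steps of its class computed alike the median move is -3.6 kcal/mol; between -4.7 kcal/mol and -2.9 kcal/mol lie eight of ten: this step lies under the lower end of that span. Take the barrier at M06-2X/def2-TZVP of a next step computed alike and add the median of its class; the barrier at ωB97M-V/def2-TZVP should lie within 1.1 kcal/mol of that: eight of ten or more of the counted steps lay inside. With nothing added this step's barriers at M06-2X/def2-TZVP and at ωB97M-V/def2-TZVP lie 5.0 kcal/mol apart; with the median added the sum reads 73.8 kcal/mol and misses by 1.4 kcal/mol: outside the allowance. This step is itself among the 302 steps counted.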